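The question is which bonds change between the labelled atoms in the step `O=[C:5]=[C:7](Cl)Cl.C[Si](C)(C)[C:9]#[C:6]S(C)(=O)=O>>C[Si](C)(C)[C:9]1=[C:6](S(C)(=O)=O)[C:7](Cl)(Cl)[C:5]1=O`, and what the barrier of this step says about a further step of its class. The reacting atoms of `O=[C:5]=[C:7](Cl)Cl` are C5 and C7, joined by a double bond; C5 also carries a doubly bonded oxygen, and C7 carries two chlorine atoms. The reacting atoms of `C[Si](C)(C)[C:9]#[C:6]S(C)(=O)=O` are C9 and C6, the two ends of a triple bond; C9 carries a trimethylsilyl group, and C6 carries a methylsulfonyl group attached through its sulfur. As drawn, from left to right, this step is a [2+2] cycloaddition of a ketene with an alkyne to a cyclobutenone. A second start with the sulfonyl group turned by a quarter turn about its bond to the alkyne carbon fell back into the same saddle point (b3lyp-d3bj with def2-svp), so no second one was found, and only this one turn was tried. Two bonds form: C7-C6 joins the dichlorinated carbon of the ketene to the sulfonyl-bearing carbon of the alkyne, and C5-C9 joins the carbonyl carbon to the silyl-bearing carbon. In the same step, C7-C5 drops to a single bond and C9-C6 drops from a triple to a double bond. The product `C[Si](C)(C)[C:9]1=[C:6](S(C)(=O)=O)[C:7](Cl)(Cl)[C:5]1=O` holds a four-membered ring with one carbon-carbon double bond and one ketone carbonyl group. Within it, C7 stands between the carbonyl carbon C5 and the sulfonyl-bearing C6, and C5 is also bonded to the silyl-bearing C9. Every barrier is taken from the separated molecules; no structure was relaxed in a solvent model: each such model acts on the gas-phase geometries as they are; one level serves throughout, B3LYP-D3(BJ)/def2-SVP, and the energies are electronic. The barrier of this step is 7.2 kcal/mol in the gas phase, 7.5 kcal/mol in a conductor-like polarizable continuum model of acetonitrile: a change of +0.3 kcal/mol. Across the 99 steps counted in this class, the median shift of the barrier is -1.7 kcal/mol; eight of ten lie between -3.1 kcal/mol and -0.4 kcal/mol; this step is not one of the counted; it lies above that span; such counts kept out most steps for which a remark of their own is given, as one is above. If a further step of this class is in question, the estimate of the barrier in the conductor-like model of acetonitrile is the value in the gas phase less 1.7 kcal/mol; the margin on that is 1.4 kcal/mol, the farthest that the span runs from its median; the margin is on the shift alone, not on how true the continuum model is; at 1.4 kcal/mol the margin is over half of the median's 1.7 kcal/mol: the rule says which way the barrier shifts rather than how far. This step's barrier by the rule is 7.2 kcal/mol less 1.7 kcal/mol, which is 5.5 kcal/mol; the calculation in the conductor-like model of acetonitrile gives 7.5 kcal/mol, and that leaves 2.0 kcal/mol, outside the margin; without the 1.7 kcal/mol of the rule the gap is 0.3 kcal/mol, the smaller of the two: here the 1.7 kcal/mol takes the estimate further off. With the geometries unchanged, a better level, ωB97M-V/def2-TZVP, gives this step a gas-phase barrier of 16.1 kcal/mol.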